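Which bonds have to be made and broken in `C[Si](C)(C)O[C:6]1=[CH:4][CH:9]=[CH:7][CH2:2][S:5]1>>C[Si](C)(C)O[C:6](/[CH:4]=[CH:9]\[CH:7]=[CH2:2])=[S:5]`? The step drawn here, read from left to right, is a six-electron ring opening of a 2H-thiopyran, in which the bond from sulfur to the saturated ring carbon breaks, to an open-chain thiocarbonyl compound with a cis middle double bond. One bond breaks, S5-C2, and no two atoms that stand apart on the left are joined on the right. What, then, is new on the product side? Double bonds in new places: S5-C6 rises to a double bond, C2-C7 rises to a double bond, and C9-C4 rises to a double bond. And what is gone, beside S5-C2? The two ring double bonds: C4-C6 drops to a single bond and C7-C9 drops to a single bond. Now look at each side as a molecule. On the left you have a six-membered ring of one sulfur and five carbons. C2 is the methylene carbon between S5 and C7, and C7, C9 and C4 each carry one hydrogen. On the right you have a chain of five carbons. C2 is now a methylene end, and C6, at the other end, carries S5 in a thiocarbonyl group. What sits on C6? A trimethylsilyloxy group: oxygen on C6, silicon on that oxygen, three methyl groups on the silicon. The comparison is of electronic energies in the gas phase; by reaction energy is meant the difference between the reactant and the product, each at its lowest located minimum; the geometries come from B3LYP-D3(BJ)/def2-SVP and stay the same at both levels. The reaction energy of this step is -0.2 kcal/mol at B3LYP/def2-SVP, 1.3 kcal/mol at B3LYP-D3(BJ)/def2-SVP, a shift of +1.5 kcal/mol; the reaction energy's sign turns between the two levels. Within the class, over 290 counted steps, shifts run from +1.4 kcal/mol to +4.0 kcal/mol in eight cases of ten, with a median of +2.7 kcal/mol; this step is among those counted and lies inside that span. As to a further step of the class, its reaction energy at B3LYP/def2-SVP plus 2.7 kcal/mol stands for the one at B3LYP-D3(BJ)/def2-SVP, give or take 1.3 kcal/mol, that span's farthest reach from its median; what the margin covers is the shift's spread among the counted steps, not the error of either level. On this step: -0.2 kcal/mol plus 2.7 kcal/mol gives 2.5 kcal/mol; the calculation at B3LYP-D3(BJ)/def2-SVP has 1.3 kcal/mol, 1.2 kcal/mol away, inside the margin.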